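Question: for the fragmentation `[H]/[N:4]=[C:1](/[N:3]=[C:10](N)[NH2:8])[CH:2]=C>>[H]/[N:8]=[C:10](\N)[N:3]=[C:1]=[NH:4].C=[CH2:2]`, how close does a forecast made from the structures alone come to the calculated barrier, to the lengths of the breaking bonds at the transition state and to the position of that transition state?

The forecaster could see the drawn reactant `[H]/[N:4]=[C:1](\[CH:2]=C)[N:3]=[C:10](N)[NH2:8]`, the two products `[H]/[N:8]=[C:10](\N)[N:3]=[C:1]=[NH:4]` and `C=[CH2:2]`, the bonds that change, the level and the medium. It saw no energy, no length and no bond order. The structures as drawn say this much. H8 sits on N8 in the reactant and on C2 in the product. N8-H8 breaks and C2-H8 forms. C1-C2, which ties the vinyl group to the rest of the molecule, breaks, and the vinyl group leaves as ethylene. In the fragment that stays, C10-N8 rises to a double bond, C10-N3 drops to a single bond, and C1-N3 rises to a double bond. C1 then carries two double bonds to nitrogen. Six of the named atoms form a ring at the transition state, and N4 stands outside that ring.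

The forecaster reasoned that the barrier would be set by the cost of breaking a carbon-carbon bond and a bond from nitrogen to hydrogen in one event. It expected the new double bond and the new bond from carbon to hydrogen to repay only part of this cost. The forecaster thought that a hydrogen on nitrogen should move more readily than one on carbon, and that both fragments should be stable closed-shell molecules. The forecaster concluded that the barrier should lie somewhat under that of the all-carbon analogue. The amino group on C10 was expected neither to help nor to hinder. For the geometry, the forecaster pictured C1-C2 as stretched beyond a normal single bond but still partly intact. It expected N8-H8 to be elongated, with the hydrogen about midway to C2. The forecaster assumed that the fragments would part in a fairly synchronous way and that the reaction energy would be moderate. From that it guessed a transition state that would be balanced between the two ends.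

Now the calculation, starting with the geometry. The hydrogen begins with N8-H8 measuring 1.04 Å at the reactant end of the path, and the optimised saddle point has N8-H8 measuring 1.37 Å at the transition state. For this bond, the forecast of 1.35 Å for N8-H8 is 0.02 Å shorter than the calculated value and counts as a hit. On its other side the hydrogen finds C2-H8 measuring 1.31 Å. The bond to the vinyl group starts as C1-C2 measuring 1.49 Å at the reactant end of the path and is found as C1-C2 measuring 2.01 Å at the transition state. The forecast of 2.15 Å for C1-C2 is 0.14 Å longer than the calculated value and counts as a hit.

The next question is how far the bonds have changed. A convention is needed here: by bond order is meant the Wiberg bond order in the IAO basis, by charge the IAO charge, at B3LYP-D3(BJ)/def2-SVP. For the hydrogen transfer, N8-H8 has made 52% of its change in bond order at the transition state, and C2-H8 has made 54% of its change in bond order. For the carbon-carbon bond, C1-C2 has made 61% of its change in bond order. Over the set, on average the three forming and breaking bonds stand at 56% of their change in bond order. The computed path also shows a synchronicity of 0.95 at the transition state. As to where the saddle point lies, the blind forecast that the transition state would be central holds: the transition state is central.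

Energy comes at the end, and its convention stands in front: unless something else is named, an energy here is an electronic energy at ωB97M-V/def2-TZVP on geometries from B3LYP-D3(BJ)/def2-SVP in the gas phase, and a barrier is counted from the minimum at the reactant end of the path. The two ends of the path are separated by a reaction energy of 30.4 kcal/mol in electronic energy between the minima at the two ends of the path at ωB97M-V/def2-TZVP//B3LYP-D3(BJ)/def2-SVP in the gas phase. On the geometry level itself the climb is a 64.0 kcal/mol barrier in electronic energy above the minimum at the reactant end of the path at B3LYP-D3(BJ)/def2-SVP in the gas phase. A second functional yields a 68.0 kcal/mol barrier in electronic energy above the minimum at the reactant end of the path at M06-2X/def2-TZVP//B3LYP-D3(BJ)/def2-SVP in the gas phase. The reference value is a 68.8 kcal/mol barrier in electronic energy above the minimum at the reactant end of the path at ωB97M-V/def2-TZVP//B3LYP-D3(BJ)/def2-SVP in the gas phase. Regarding the height of the climb, the blind forecast of 42.0 kcal/mol for the barrier in electronic energy above the minimum at the reactant end of the path at ωB97M-V/def2-TZVP//B3LYP-D3(BJ)/def2-SVP in the gas phase lies 26.8 kcal/mol under the calculated value.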